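`F/[CH:4]=[CH:8]/[CH:6]=[CH2:3].CC/[CH:9]=[CH:5]/C=O`

Start with the ring of six reacting atoms at the saddle point: C3, C6, C8, C4, C5 and C9. You can trace it yourself in the labelled reaction `F/[CH:4]=[CH:8]/[CH:6]=[CH2:3].CC/[CH:9]=[CH:5]/C=O>>CC[C@@H:9]1[CH2:3][CH:6]=[CH:8][C@H:4](F)[C@H:5]1C=O`. The diene `F/[CH:4]=[CH:8]/[CH:6]=[CH2:3]` brings four of these carbons, with fluorine on C4. The partner `CC/[CH:9]=[CH:5]/C=O` brings C9, which bears the ethyl group, and C5, which bears the aldehyde group.

What has to happen? Read it off the drawings. C3-C9 forms and C4-C5 forms. C6-C8 rises to a double bond. C3-C6 drops to a single bond, C8-C4 drops to a single bond, and C9-C5 drops to a single bond. The product `CC[C@@H]1CC=C[C@H](F)[C@H]1C=O` is a cyclohexene. The diene reacts in its s-cis shape, and the approach located here is the exo one.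

Where do the structures come from? The saddle point and the minima on both sides were optimised at B3LYP-D3(BJ)/def2-SVP in the gas phase. Every other level named below is a single point on those structures.

Now the questions. How high is the barrier? How much does the answer depend on the level that you quote with it? You need a convention for this: energies are given in electronic energy at B3LYP-D3(BJ)/def2-SVP in the gas phase, unless something else is named, and a barrier is counted from the separated molecules.

Take the shifts level by level, beginning with the other level of the same basis set. Set against B3LYP-D3(BJ)/def2-SVP, PBE0-D3(BJ)/def2-SVP//B3LYP-D3(BJ)/def2-SVP lowers the barrier, counted from the separated molecules, by 1.8 kcal/mol, both in electronic energy in the gas phase. What about the two levels with the other basis set? Set against B3LYP-D3(BJ)/def2-SVP, ωB97M-V/def2-TZVP//B3LYP-D3(BJ)/def2-SVP raises the barrier, counted from the separated molecules, by 7.1 kcal/mol, both in electronic energy in the gas phase. And the remaining one? Set against B3LYP-D3(BJ)/def2-SVP, ωB97X-D/def2-TZVP//B3LYP-D3(BJ)/def2-SVP raises the barrier, counted from the separated molecules, by 7.8 kcal/mol, both in electronic energy in the gas phase.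

With the shifts in hand, you can take in the barriers themselves, in the same order of levels. For this cycloaddition, the barrier in electronic energy above the separated molecules in the gas phase, always with the saddle point and the minima on both sides as optimised at B3LYP-D3(BJ)/def2-SVP, comes to 11.6 kcal/mol at B3LYP-D3(BJ)/def2-SVP, 9.8 kcal/mol at PBE0-D3(BJ)/def2-SVP, 18.7 kcal/mol at ωB97M-V/def2-TZVP and 19.4 kcal/mol at ωB97X-D/def2-TZVP.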